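The bonds to be made and broken carry their atom labels in the reaction as drawn: `C[C@@:1]1(O)[O:7][CH2:3][CH2:5]1>>C[C:1](O)=[O:7].[CH2:3]=[CH2:5]`. In this step, as in every member of its class, a carbon-carbon bond breaks, a carbon-oxygen bond breaks, a carbon-carbon single bond becomes a double bond and a carbon-oxygen single bond becomes a double bond; the members are steps that start from one molecule, all from two public data sets and recomputed here. Membership goes by the changing bonds and by which of them share an atom, not by what else the molecule bears; the largest member has 9 non-hydrogen atoms.

The two bonds to break are C1-C5 and C3-O7, and both lie in the ring of the starting molecule. That molecule, `C[C@@:1]1(O)[O:7][CH2:3][CH2:5]1`, is an oxetane: a four-membered ring of one oxygen and three carbons, in the order C1, O7, C3, C5. C1 carries a methyl group and a hydroxyl group besides its two ring bonds, and it bears no hydrogen. With four different groups on it, C1 is a stereocentre as drawn. C3 and C5 are methylene carbons, each with two hydrogens; C3 is tied to the ring oxygen O7, and C5 is tied to C1. O7 is an ether oxygen between C1 and C3, and it bears no hydrogen either. At the saddle point the reacting atoms form a ring of four atoms. The step takes one molecule apart into two. C1-O7 rises to a double bond, and C1 now bears its methyl group, its hydroxyl group and O7 as the carbonyl oxygen of the carboxylic acid `CC(=O)O`, with the stereocentre gone. C3-C5 rises to a double bond, and these two methylene ends make up ethene, `C=C`.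

B3LYP-D3(BJ)/def2-SVP for energies, geometries and harmonic frequencies alike, an ideal gas at 298.15 K and 1 atm; in this class one molecule passes through the saddle point, and barriers count from the minimum at the reactant end of the path. To reach a free energy of activation the electronic barrier is corrected for zero-point energy, for thermal enthalpy and, through minus the temperature times its change, for entropy. In free energy the barrier of this step reads 48.8 kcal/mol, in electronic energy 51.7 kcal/mol: they differ by the correction, -2.9 kcal/mol. -0.3 kcal/mol is the entropy term by itself: translation and nearly all rotation of the single molecule carry through to the saddle point unchanged. In the 90 steps counted for this class the median correction is -3.5 kcal/mol, four in five from -4.6 kcal/mol to -2.7 kcal/mol; this step's correction lies inside that range. On a further step of the class take 3.5 kcal/mol off the electronic barrier and keep a margin of 1.1 kcal/mol: that held in at least four of five counted steps. 51.7 kcal/mol less 3.5 kcal/mol leaves 48.2 kcal/mol; computed: 48.8 kcal/mol; the gap, 0.6 kcal/mol, lies inside the margin.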